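`CC[C:9](C)=[N+:4]=[N-:7].C1CC1[C:1]#[CH:6]`

I start with what both reactions share. The partner is `CC[C:9](C)=[N+:4]=[N-:7]` in each, with C9 carrying an ethyl and a methyl group, joined to N4, and N4 joined to the end nitrogen N7. Each alkyne has C1 joined to the terminal carbon C6. The same two bonds form in both: C9-C1 and N7-C6. C9-N4 drops to a single bond. C1-C6 drops to a double bond. C9, N4, N7, C6 and C1 close into a five-membered ring, `CC[C@:9]1(C)[N:4]=[N:7][CH:6]=[C:1]1C1CC1` on one side and `CC[C@@]1(C)N=NC=C1C` on the other.

Now the one change. C1 carries a cyclopropyl group in `[CH:6]#[C:1]C1CC1` and a methyl group in `[CH:6]#[C:1]C`. Nothing else differs. C1 gains a bond, and I note that: the group sits directly on a reacting atom.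

That gives me my questions. What does the swap do to the barrier? Does C9-C1, the new bond at the atom carrying the group, look different at the transition state? Does N7-C6, whose carbon sits next to C1, look different? Do the charges on the reacting atoms move? Where does each reaction end?

I take the barrier now. What follows is electronic energy at ωB97M-V/def2-TZVP on geometries from B3LYP-D3(BJ)/def2-SVP in the gas phase wherever nothing else is named, with each barrier counted from the separated molecules. In the calculation, from the methyl member to the cyclopropyl member the barrier in electronic energy above the separated molecules at ωB97M-V/def2-TZVP//B3LYP-D3(BJ)/def2-SVP in the gas phase goes down by 1.3 kcal/mol, from 15.0 kcal/mol to 13.7 kcal/mol.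

Next I go to the two saddle points. Bond orders are Wiberg bond orders in the IAO basis and charges are IAO charges, at B3LYP-D3(BJ)/def2-SVP. Where on the path does each one stand? The optimised structures place it clearly: the transition state is early in both members.

I go bond by bond. I look at C9-C1 now, at the atom with the group. Then I take N7-C6. Then I check the charges on C9, N7, C1 and C6. Setting the two structures side by side, the two members are about the same in the C9-C1 distance, the N7-C6 distance, the charge on C9, the charge on N7, the charge on C1 and the charge on C6, all at the transition state.

That leaves the end of the step, the closed ring. For the two products, the reaction energy in electronic energy between the separate, relaxed molecules of the two sides at ωB97M-V/def2-TZVP//B3LYP-D3(BJ)/def2-SVP in the gas phase for the methyl member, -59.8 kcal/mol, and that for the cyclopropyl member, -60.6 kcal/mol, are about the same.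

One last check: I go back to the barrier, now at the level of the geometries. There, the barrier in electronic energy above the separated molecules at B3LYP-D3(BJ)/def2-SVP in the gas phase for the cyclopropyl member, 10.8 kcal/mol, is lower than that for the methyl member, 12.0 kcal/mol.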